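In the drawing `C[C@H](C1CC1)[c:8]1[n:9][s:2][c:1](=O)[o:3]1>>C[C@H](C1CC1)[C:8]#[N+:9][S-:2].O=[C:1]=[O:3]`, C8 carries one side-chain carbon, a stereocentre bearing a methyl group, a cyclopropyl group and a hydrogen, while C1 carries a carbonyl oxygen outside the ring, and N9 and S2 bear no group at all. The step drawn here, read from left to right, is a loss of carbon dioxide from a 1,3,4-oxathiazol-2-one to a nitrile sulfide. The reactant is built on a five-membered ring of two carbons, one nitrogen, one sulfur and one oxygen. Within that ring, C8 is bonded to N9 and O3, N9 is bonded to S2, and C1 closes the ring between S2 and O3. Two ring bonds break, C8-O3 and S2-C1, and this opens the ring into two separate molecules. No two atoms that are apart on the left are bonded to each other on the right. One product is the nitrile sulfide, an open chain running from C8 through N9 to S2. In it, C8-N9 is drawn as a triple bond, N9 has a formal positive charge and S2, at the end of the chain, has a formal negative charge. The other product is carbon dioxide, made up of C1, O3 and the carbonyl oxygen, and in it C1-O3 rises to a double bond. A reaction energy is the difference between the separate, relaxed molecules of the two sides; all energies are electronic energies in the gas phase; the geometries come from B3LYP-D3(BJ)/def2-SVP and stay the same at both levels. For this step the calculation gives a reaction energy of 16.1 kcal/mol at B3LYP-D3(BJ)/def2-SVP and of 22.0 kcal/mol at ωB97M-V/def2-TZVP; that is a shift of +5.9 kcal/mol. Within the class, over 261 counted steps, the same change of level shifts the reaction energy by +7.5 kcal/mol in the median, by +6.1 kcal/mol to +9.0 kcal/mol in eight of ten; among those counted, this step lies under that span. For a further step of this class, the class's rule gives its reaction energy at ωB97M-V/def2-TZVP as the one at B3LYP-D3(BJ)/def2-SVP plus 7.5 kcal/mol, usually to within 1.5 kcal/mol, that span's farthest reach from its median; that margin is on the change of level alone. On this step: 16.1 kcal/mol plus 7.5 kcal/mol gives 23.6 kcal/mol; the value computed at ωB97M-V/def2-TZVP is 22.0 kcal/mol; the difference, 1.6 kcal/mol, is outside the margin.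

How often such an estimate holds was counted on some computed cases of the class; for further cases it may hold less often.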